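`C[C@@H:9]1[CH:7]=[C:8](c2cc(F)cc(F)c2)[CH2:6][C:4]1=[O:1]`

Start with two bonds, C9-C4 and C6-C4, in this step: `C[C@@H:9]1[CH:7]=[C:8](c2cc(F)cc(F)c2)[CH2:6][C:4]1=[O:1]>>C/[CH:9]=[CH:7]\[C:8](c1cc(F)cc(F)c1)=[CH2:6].[C-:4]#[O+:1]`. Both break. You can see that C4 leaves the five-membered ring and takes O1 with it as `[C-:4]#[O+:1]`, and C4-O1 passes from the double bond drawn on the left to the triple bond drawn on the right. What becomes of the four carbons left behind? C9-C7 rises to a double bond, C8-C6 rises to a double bond, and C7-C8 drops to a single bond. The methyl group stays on C9 and the difluorophenyl group stays on C8. The step drawn here, read from left to right, is a cheletropic loss of carbon monoxide from a cyclic ketone to a diene.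

Where does the geometry come from? The saddle point and the minima on both sides were optimised at B3LYP-D3(BJ)/def2-SVP, and every other level here is a single point on those structures. Two questions are open. How high is the barrier at each level? And how far does each level stand from the geometry's own? For the energies ahead, the level is B3LYP-D3(BJ)/def2-SVP in the gas phase and the energies are given in electronic energy, unless something else is named; a barrier is counted from the reactant at its lowest located minimum.

Take the geometry's own level to begin with: the calculation gives a barrier of 57.9 kcal/mol in electronic energy above the reactant at its lowest located minimum at B3LYP-D3(BJ)/def2-SVP in the gas phase. Now the single points, one level after another. The first of them returns a barrier of 57.3 kcal/mol in electronic energy above the reactant at its lowest located minimum at B3LYP/6-31G(d)//B3LYP-D3(BJ)/def2-SVP in the gas phase. Next comes a barrier of 55.7 kcal/mol in electronic energy above the reactant at its lowest located minimum at B3LYP-D3(BJ)/6-31G(d)//B3LYP-D3(BJ)/def2-SVP in the gas phase. Change the basis set for the third and you have a barrier of 53.8 kcal/mol in electronic energy above the reactant at its lowest located minimum at B3LYP-D3(BJ)/def2-TZVP//B3LYP-D3(BJ)/def2-SVP in the gas phase. What do the last two levels say? One has a barrier of 59.7 kcal/mol in electronic energy above the reactant at its lowest located minimum at M06-2X/6-31G(d)//B3LYP-D3(BJ)/def2-SVP in the gas phase. The other has a barrier of 62.8 kcal/mol in electronic energy above the reactant at its lowest located minimum at ωB97X-D/6-311+G(d,p)//B3LYP-D3(BJ)/def2-SVP in the gas phase.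

Now look at the right-hand side of the step, with the diene and carbon monoxide apart. The optimised structures carry a reaction energy of 32.4 kcal/mol in electronic energy between the separate, relaxed molecules of the two sides at B3LYP-D3(BJ)/def2-SVP in the gas phase. The single points, in the same order, start with a reaction energy of 29.7 kcal/mol in electronic energy between the separate, relaxed molecules of the two sides at B3LYP/6-31G(d)//B3LYP-D3(BJ)/def2-SVP in the gas phase. Next stands a reaction energy of 31.8 kcal/mol in electronic energy between the separate, relaxed molecules of the two sides at B3LYP-D3(BJ)/6-31G(d)//B3LYP-D3(BJ)/def2-SVP in the gas phase. The third brings a reaction energy of 25.8 kcal/mol in electronic energy between the separate, relaxed molecules of the two sides at B3LYP-D3(BJ)/def2-TZVP//B3LYP-D3(BJ)/def2-SVP in the gas phase. You then read a reaction energy of 30.7 kcal/mol in electronic energy between the separate, relaxed molecules of the two sides at M06-2X/6-31G(d)//B3LYP-D3(BJ)/def2-SVP in the gas phase. The list closes with a reaction energy of 30.3 kcal/mol in electronic energy between the separate, relaxed molecules of the two sides at ωB97X-D/6-311+G(d,p)//B3LYP-D3(BJ)/def2-SVP in the gas phase.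

Back to the saddle point, then, and to the second question, level by level. Set against B3LYP-D3(BJ)/def2-SVP, B3LYP/6-31G(d)//B3LYP-D3(BJ)/def2-SVP moves the barrier, counted from the reactant at its lowest located minimum, by 0.6 kcal/mol, which counts as about the same, both in electronic energy in the gas phase. What about the next one? Set against B3LYP-D3(BJ)/def2-SVP, B3LYP-D3(BJ)/6-31G(d)//B3LYP-D3(BJ)/def2-SVP lowers the barrier, counted from the reactant at its lowest located minimum, by 2.1 kcal/mol, both in electronic energy in the gas phase. Go on to the third single point. Set against B3LYP-D3(BJ)/def2-SVP, B3LYP-D3(BJ)/def2-TZVP//B3LYP-D3(BJ)/def2-SVP lowers the barrier, counted from the reactant at its lowest located minimum, by 4.1 kcal/mol, both in electronic energy in the gas phase. Two levels remain. Set against B3LYP-D3(BJ)/def2-SVP, M06-2X/6-31G(d)//B3LYP-D3(BJ)/def2-SVP raises the barrier, counted from the reactant at its lowest located minimum, by 1.9 kcal/mol, both in electronic energy in the gas phase. And the last? Set against B3LYP-D3(BJ)/def2-SVP, ωB97X-D/6-311+G(d,p)//B3LYP-D3(BJ)/def2-SVP raises the barrier, counted from the reactant at its lowest located minimum, by 4.9 kcal/mol, both in electronic energy in the gas phase.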